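I start with the reactant, `C=C[C:3](N)([C-:4]=[NH2+:1])[C:2](=C)O`, and read what sits where. C3 is a saturated carbon with four different neighbours: a vinyl group, an amino group, C4 and C2. C4 is drawn with a negative formal charge and a double bond to N1. N1 carries two hydrogens and a positive formal charge. C2 belongs to an enol unit. It holds a hydroxyl group and a terminal methylene group through a double bond.

Now the product, `C=C/[C:3](N)=[C:4](/[C:2](=C)O)[NH2:1]`. C2 is attached to C4 there. It has left C3. The enol unit is unchanged inside itself and has moved from one carbon to the neighbouring one. I commit to that reading: this is a shift of a carbon group between adjacent atoms.

I write down the bonds. C4-C2 forms. C2-C3 breaks. C4-C3 rises to a double bond. C4-N1 drops to a single bond, and N1 ends as a plain amino group with the formal charges gone. The vinyl group and the amino group stay on C3 throughout.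

The three reacting carbons are C2, C3 and C4. C3 and C4 are already joined, so the migrating C2 closes a ring of three atoms with them at the transition state.

My questions are these. Where on the path does the transition state lie? How long are the two bonds to C2 there? How high is the barrier? Does the path have a single stage or several?

I need conventions to walk the path. On the bonds: by bond order is meant the Wiberg bond order in the IAO basis, by charge the IAO charge. On the energies: unless something else is named, an energy here is an electronic energy at B3LYP-D3(BJ)/def2-SVP in the gas phase, and a barrier is counted from the minimum at the reactant end of the path.

I take the last question at once. The calculation finds that the path has a single stage. No intermediate needs tracking.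

I begin at the reactant end. What I look at is C2 and its two partners, the old one C3 and the new one C4. The calculation gives that at 2% of the stretch of the path in which the bonds change the electronic energy at B3LYP-D3(BJ)/def2-SVP in the gas phase is 9.6 kcal/mol above the minimum at the reactant end of the path, with C4-C2 at 2.16 Å (bond order 0.08), C2-C3 at 1.57 Å (0.89).

Next I move along to the top. The same two distances are what I watch, with C2 placed between C3 and C4 in the three-membered ring. Where is that top? According to the calculation, the transition state lies at 38% of the stretch of the path in which the bonds change. There the calculation gives that at 38% of the stretch of the path in which the bonds change the electronic energy at B3LYP-D3(BJ)/def2-SVP in the gas phase is 25.7 kcal/mol above the minimum at the reactant end of the path, with C4-C2 at 1.75 Å (bond order 0.55), C2-C3 at 1.76 Å (0.58).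

How does each bond pace itself along the stretch? The calculation gives that C4-C2 reaches half of its change at 38% of the stretch of the path in which the bonds change. For the other bond to the migrating carbon, it gives that C2-C3 reaches half of its change at 46% of that stretch.

How does the transition state rank by progress of the bonds? In the calculation, judged by how far the bond changes have come, the transition state is central.

That leaves the height of the step. For the path itself the calculation gives a barrier of 25.7 kcal/mol in electronic energy above the minimum at the reactant end of the path at B3LYP-D3(BJ)/def2-SVP in the gas phase. On the same geometries the second calculation gives a barrier of 29.7 kcal/mol in electronic energy above the minimum at the reactant end of the path at ωB97M-V/def2-TZVP//B3LYP-D3(BJ)/def2-SVP in the gas phase.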